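In `CC(=O)O[C@@H:2](C)[C:3](=O)[CH:1]=[N+:9]=[N-:4]>>CC(=O)O[C@@H:2](C)[CH:1]=[C:3]=O.[N:9]#[N:4]`, one bond has to be made: C2-C1 forms. Two bonds have to be broken: C2-C3 breaks, and C1-N9 breaks. As drawn, from left to right, this step is a Wolff rearrangement. The left side holds one molecule, a diazo ketone. Its chain runs from C2 through the carbonyl carbon C3 to the diazo carbon C1. C1 is bonded to N9, which carries the positive formal charge, and N9 is bonded to the terminal N4, which carries the negative one. C2 bears a methyl group, a hydrogen and the oxygen of an acetate ester, and it is drawn as a stereocentre. C1 bears one hydrogen. C3 has three partners in this molecule: C2, C1 and the carbonyl oxygen. The right side holds two molecules, neither with a formal charge. One is a ketene, with C2 bonded to C1 and with C3 as the central carbon of the cumulated unit, its two partners being C1 and the oxygen. The other is dinitrogen, made of N9 and N4 alone. C3-C1, drawn single in the diazo ketone, rises to a double bond in the ketene. N9-N4, drawn double in the diazo group, is triple in dinitrogen. The energies are electronic, in the gas phase; the geometries come from B3LYP-D3(BJ)/def2-SVP and stay the same at both levels; by reaction energy is meant the difference between the separate, relaxed molecules of the two sides. The reaction energy of this step is -34.5 kcal/mol at M06-2X/def2-TZVP, -36.2 kcal/mol at ωB97M-V/def2-TZVP, a shift of -1.7 kcal/mol. In this class, with 110 steps counted, the shift has a median of -1.4 kcal/mol, eight of ten from -1.6 kcal/mol to -1.2 kcal/mol; this step is among those counted and lies under that span. For a further step of this class, the class's rule gives its reaction energy at ωB97M-V/def2-TZVP as the one at M06-2X/def2-TZVP less 1.4 kcal/mol, give or take 0.2 kcal/mol (how far the span above reaches from its median); such a margin covers the move from one level to the other and says nothing of the error left at the second. Applied to this step, the rule turns -34.5 kcal/mol into -35.9 kcal/mol (less 1.4 kcal/mol); the calculation at ωB97M-V/def2-TZVP has -36.2 kcal/mol; 0.3 kcal/mol apart, outside the margin.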